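`CC(=O)/[CH:9]=[S+:8]/[O-:7].COC(=O)C[C:4]#[CH:3]`

We start with the ring of five atoms in which the bonds change: C9, S8 and O7 come from the one partner, C3 and C4 from the other, and when we walk round it we go C9, S8, O7, C4, C3 and back to C9. We write the step out in full so that everybody can follow the labels: `CC(=O)/[CH:9]=[S+:8]/[O-:7].COC(=O)C[C:4]#[CH:3]>>COC(=O)C[C:4]1=[CH:3][C@@H:9](C(C)=O)[S:8][O:7]1`. The step drawn here, read from left to right, is a 1,3-dipolar cycloaddition of a sulfine (a thiocarbonyl oxide) to an alkyne. This sulfine has two forms, and this step starts from the one with the larger group on carbon across from the oxygen; its barrier and reaction energy count from that form alone.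

Let us read the left side slowly. In the sulfine, C9 carries one hydrogen and the acetyl group, and a double bond joins it to S8. S8 has the formal positive charge, and O7, bonded to S8, has the formal negative charge. In the alkyne, C3 is the terminal carbon with its hydrogen, and C4 carries the methylene group that leads on to the methyl ester.

Now the right side. Two bonds form, C9-C3 and O7-C4, and these close the ring. C9-S8 drops to a single bond. C3-C4 is drawn triple on the left and double on the right. The acetyl group stays on C9 and the ester chain stays on C4, and both stand outside the ring.

Before we walk, we agree on our terms. The level is B3LYP-D3(BJ)/def2-SVP in the gas phase, the energies are given in electronic energy and a barrier is counted from the complex of the two partners, unless something else is named. Bond orders are Wiberg bond orders in the IAO basis.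

We go along the path from the reactant end and keep our eyes on C9-C3 and O7-C4. 25% of the way along the stretch of the path in which the bonds change, the electronic energy at B3LYP-D3(BJ)/def2-SVP in the gas phase lies 18.3 kcal/mol above the complex of the two partners; C9-C3 measures 2.28 Å (bond order 0.22), O7-C4 measures 2.35 Å (0.15).

The next place to stop is the saddle point itself. Where on the stretch does the transition state lie? The transition state lies at 37% of the stretch of the path in which the bonds change. How high is it? The calculation puts the climb at a 20.3 kcal/mol barrier at B3LYP-D3(BJ)/def2-SVP in the gas phase, in electronic energy, above the complex of the two partners, next to a 27.0 kcal/mol barrier at ωB97M-V/def2-TZVP//B3LYP-D3(BJ)/def2-SVP in the gas phase, in electronic energy, above the complex of the two partners. And how far have the two forming bonds come by that point? The two forming bonds have made 32% of their change in bond order at the transition state, on average: by that measure (under 40% early, over 60% late) it is early; where it lies on the way, in per cent of the stretch, is another measure. The path has a single stage.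

We go on along the path and look again at C9-C3 and O7-C4. 48% of the way along the stretch of the path in which the bonds change, the electronic energy at B3LYP-D3(BJ)/def2-SVP in the gas phase lies 17.5 kcal/mol above the complex of the two partners; C9-C3 measures 1.98 Å (bond order 0.58), O7-C4 measures 2.10 Å (0.42). The point at 48% of that stretch is not the path's end: its energy stands 74.2 kcal/mol above the minimum at the product end of the path. For the step as drawn we get a -56.7 kcal/mol reaction energy at B3LYP-D3(BJ)/def2-SVP in the gas phase, in electronic energy, between the minima at the two ends of the path. Oxidised sulfur needs a larger basis than def2-SVP. B3LYP-D3(BJ)/def2-SVP puts this step's reaction energy too low: on the same geometries ωB97M-V/def2-TZVP gives -48.5 kcal/mol.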